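The drawn structures are all there is to begin with: `CNc1nc(NC([C:4]#[CH:1])(CC)CC)nc(n1)-n1cncn1.c1(ccc([N:5]=[N+:8]=[N-:7])cc1)OC>>[n:5]1([n:8][n:7][c:4]([cH:1]1)C(Nc1nc(nc(NC)n1)-n1cncn1)(CC)CC)-c1ccc(OC)cc1`. Read left to right, the step is a cycloaddition of an azide to a terminal alkyne that gives the 1,4-triazole. C1 is the terminal alkyne carbon and bears the hydrogen. C4 is the other alkyne carbon, joined to a quaternary carbon that carries two ethyl groups and an amino nitrogen. That nitrogen sits on a triazine ring, which also bears a methylamino group and a triazole ring attached through nitrogen. In the azide, N5 bears the anisyl ring, N8 is the central nitrogen and N7 the terminal one. Between the two sides, C1-N5 forms and C4-N7 forms.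

What has to be known? How high the barrier stands, and how far apart those atom pairs stand at the transition state. The forecaster had the drawings, the changing bonds, the method and what was asked, and no number. The forecaster judged the alkyne to be essentially unactivated. It reasoned that the amino group on the quaternary carbon would exert only a mild inductive pull. It expected the methoxyphenyl group to give little stabilisation with no strongly accepting alkyne partner. The forecaster argued that the barrier should be mainly the cost of bending the azide and the alkyne. It expected dispersion contact between the anisyl ring and the triazine-bearing substituent to lower the value. It also expected some added cost from the diethyl-substituted carbon next to C4. For the geometry, the forecaster reasoned that the quaternary centre would hinder approach to C4. It thought that the unhindered carbon C1 could come closer to N5. N5 was expected to have the larger orbital coefficient in the donor orbital.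

What kind of calculation can test all this?

Both energies and geometries come from a neural network potential named OrbMol v2. The potential aims to copy ωB97M-V/def2-TZVPD. Geometries and energies both carry a correction from a small network taught on like steps at the potential's target DFT level. The measure is gas-phase electronic energy, from the separated molecules.

What is the barrier, then? The reactants face an activation barrier of 17.9 kcal/mol. The blind forecast of 20.0 kcal/mol for the barrier proved 2.1 kcal/mol too high. The barrier is that of a single starting conformer.

What separates the two drawn sides? Here the computation yields an energy of reaction of -77.4 kcal/mol between the separated, relaxed molecules of both sides.

Next comes the state of the bonds at the saddle point. Bond orders (Wiberg) and charges are those of GFN2-xTB. For the new bonds the computed structure has a C1-N5 bond order of 0.26 at the saddle and a C4-N7 bond order of 0.27. Within the alkyne and azide units stand a C1-C4 bond order of 2.57, an N5-N8 bond order of 1.42 and an N8-N7 bond order of 2.10.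

A distance needs a yardstick, so what do the new bonds measure in the product? The optimised structure shows C1-N5 at 1.35 Å at the end of the path and a C4-N7 distance of 1.36 Å at the product end of the path.

Now for the distances at the saddle point, with the terminal carbon as the question. The geometry shows a C1-N5 separation of 2.12 Å at the saddle point. The forecast of 2.10 Å for C1-N5 ended up 0.02 Å too short.

What of the other new bond? Its atoms stand at a C4-N7 distance of 2.16 Å in the transition structure. The forecast of 2.20 Å for C4-N7 lay 0.04 Å too long.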